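Start with what the drawing shows. In `CC[CH:9]=[N+:3]=[N-:5]` the carbon C9 carries an ethyl group and one hydrogen, and it is tied to N3, which in turn is tied to the terminal N5. In `COB(OC)[C:1]#[CH:4]` the alkyne carbon C1 bears a boron atom with two methoxy groups, while C4 carries only a hydrogen. The product `CC[C@@H:9]1[N:3]=[N:5][C:1](B(OC)OC)=[CH:4]1` is a five-membered ring. To get there, C9-C4 forms and N5-C1 forms, and the boron group ends up on the carbon next to nitrogen.

How high is the saddle point between these structures? Before any answer, what is being counted, and from where? The convention is this: unless something else is named, an energy here is an electronic energy at ωB97M-V/def2-TZVP on geometries from B3LYP-D3(BJ)/def2-SVP in the gas phase, and a barrier is counted from the complex of the two partners.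

On those terms the calculation finds a barrier of 14.5 kcal/mol in electronic energy above the complex of the two partners at ωB97M-V/def2-TZVP//B3LYP-D3(BJ)/def2-SVP in the gas phase.

Is that the only honest figure for this saddle point? What does the vibrational ground state add? The result is a barrier of 14.8 kcal/mol in electronic energy with zero-point energy above the complex of the two partners at ωB97M-V/def2-TZVP//B3LYP-D3(BJ)/def2-SVP in the gas phase. And with thermal terms? The optimised structures yield a barrier of 13.7 kcal/mol in enthalpy above the complex of the two partners at ωB97M-V/def2-TZVP//B3LYP-D3(BJ)/def2-SVP in the gas phase. What happens once the entropy term enters? Computed harmonically, the answer is a barrier of 17.1 kcal/mol in free energy (harmonic, 1 atm) above the complex of the two partners at ωB97M-V/def2-TZVP//B3LYP-D3(BJ)/def2-SVP in the gas phase.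

How are the softest vibrations handled? In the treatment after Grimme, the entropy of each vibration is placed between that of a harmonic oscillator and that of a free rotor, moving toward the rotor as the vibration gets softer, while zero-point energy and enthalpy remain harmonic. With it comes a barrier of 16.2 kcal/mol in free energy (low modes after Grimme, 1 atm) above the complex of the two partners at ωB97M-V/def2-TZVP//B3LYP-D3(BJ)/def2-SVP in the gas phase.

Now the level of theory, on unchanged geometries. Side by side, keeping the structures of the saddle point and of the minima on both sides as B3LYP-D3(BJ)/def2-SVP gave them, the barrier in electronic energy above the complex of the two partners in the gas phase is 12.6 kcal/mol at B3LYP-D3(BJ)/def2-SVP, 14.1 kcal/mol at M06-2X/6-31G(d), 10.8 kcal/mol at PBE0-D3(BJ)/def2-TZVP, 15.1 kcal/mol at ωB97X-D/def2-SVP and 14.5 kcal/mol at ωB97M-V/def2-TZVP. Against the geometry's own level, going from B3LYP-D3(BJ)/def2-SVP to M06-2X/6-31G(d)//B3LYP-D3(BJ)/def2-SVP, in electronic energy in the gas phase, raises the barrier, counted from the complex of the two partners, by 1.6 kcal/mol. Next, going from B3LYP-D3(BJ)/def2-SVP to PBE0-D3(BJ)/def2-TZVP//B3LYP-D3(BJ)/def2-SVP, in electronic energy in the gas phase, lowers the barrier, counted from the complex of the two partners, by 1.8 kcal/mol. Likewise, going from B3LYP-D3(BJ)/def2-SVP to ωB97X-D/def2-SVP//B3LYP-D3(BJ)/def2-SVP, in electronic energy in the gas phase, raises the barrier, counted from the complex of the two partners, by 2.5 kcal/mol.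

One question from the kinds of energy is still open: what does the standard state do to a barrier counted from the complex? With low modes after Grimme the calculation has a barrier of 16.2 kcal/mol in free energy (low modes after Grimme, 1 M) above the complex of the two partners at ωB97M-V/def2-TZVP//B3LYP-D3(BJ)/def2-SVP in the gas phase. The harmonic counterpart is a barrier of 17.1 kcal/mol in free energy (harmonic, 1 M) above the complex of the two partners at ωB97M-V/def2-TZVP//B3LYP-D3(BJ)/def2-SVP in the gas phase.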